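`COC[S:6]C.Fc1cc(F)cc([C:9](=[O:3])[O:7][OH:5])c1`

Note to self: start from what is drawn. S6 carries a methyl group and a methoxymethyl group, so the methoxy oxygen stands one carbon away from S6. On the other partner, C9 sits on a ring with two fluorines meta to it. C9 also holds the carbonyl oxygen O3 and the oxygen O7, O7 is joined to O5, and O5 bears H5. As drawn: `COC[S:6]C.Fc1cc(F)cc([C:9](=[O:3])[O:7][OH:5])c1>>COC[S@:6](C)=[O:5].Fc1cc(F)cc([C:9]([OH:3])=[O:7])c1`.

The step drawn here, read from left to right, is an oxidation of a sulfide or thiophene at sulfur by a peracid.

Reading the two sides against each other, S6-O5 and H5-O3 form, while O5-H5 and O5-O7 break. C9-O3 drops to a single bond and O7-C9 rises to a double bond. In the drawn product, O5 sits on S6 by a double bond and the former H5 sits on O3.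

The forecaster reasoned that S6 would be a soft nucleophile and that attack on O5 should be easy. The forecaster argued that the two fluorines should lower the barrier by making the departing acid a better leaving group. The forecaster expected these two effects to set the height of the barrier. The forecaster expected O5-O7 to stretch while O5 still kept H5. The forecaster reasoned that H5 would move only once O5-O7 was essentially broken. The forecaster concluded that the path would run in two stages under one transition state. The forecaster judged that with S6-O5 and O5-O7 both partly changed the transition state should be central.

Now the calculation. What follows is electronic energy at B3LYP-D3(BJ)/def2-SVP in the gas phase wherever nothing else is named, with each barrier counted from the complex of the two partners. The bond orders are of Wiberg's kind, in the IAO basis.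

The bonds to watch are S6-O5 and O5-O7: at 3% of the stretch of the path in which the bonds change the electronic energy at B3LYP-D3(BJ)/def2-SVP in the gas phase is 9.8 kcal/mol above the complex of the two partners, with S6-O5 at 2.54 Å (bond order 0.10), H5-O3 at 1.80 Å (0.09), O5-H5 at 0.99 Å (0.75), O5-O7 at 1.50 Å (0.87).

Where does the transition state lie? The transition state comes at 34% of the stretch of the path in which the bonds change. The blind forecast that the transition state would be central does not hold: judged by how far the bond changes have come, the transition state is early. At the transition state, O5-H5 is less advanced than S6-O5.

How high is the saddle? The climb comes out as a barrier of 14.0 kcal/mol in electronic energy above the complex of the two partners at B3LYP-D3(BJ)/def2-SVP in the gas phase. Beside it stands a barrier of 20.3 kcal/mol in electronic energy above the complex of the two partners at ωB97M-V/def2-TZVP//B3LYP-D3(BJ)/def2-SVP in the gas phase. The blind forecast of 11.0 kcal/mol for the barrier in electronic energy above the complex of the two partners at B3LYP-D3(BJ)/def2-SVP in the gas phase came out 3.0 kcal/mol too low.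

Do the bonds change together or one after the other? Along the path S6-O5 changes before H5-O3, and along the path H5-O3 and O5-H5 change together. For O5-O7 against O5-H5, the blind forecast that O5-O7 would change before O5-H5 along the path holds: along the path O5-O7 changes before O5-H5. In figures, O5-O7 reaches half of its change at 38% of the stretch of the path in which the bonds change, and O5-H5 reaches half of its change at 92% of that stretch. Overall shape of the path: the blind forecast that the path would run in two stages does not hold: the path runs in one stage.

Now H5-O3 and O5-H5 are the bonds to read: at 99% of the stretch of the path in which the bonds change the electronic energy at B3LYP-D3(BJ)/def2-SVP in the gas phase is 16.3 kcal/mol below the complex of the two partners, with S6-O5 at 1.60 Å (bond order 1.06), H5-O3 at 1.13 Å (0.59), O5-H5 at 1.46 Å (0.26), O5-O7 at 2.36 Å (0.02). The point at 99% of that stretch is not the path's end: its energy stands 23.9 kcal/mol above the minimum at the product end of the path. The calculation gives a -40.2 kcal/mol reaction energy in electronic energy between the minima at the two ends of the path at B3LYP-D3(BJ)/def2-SVP in the gas phase. The def2-SVP basis is too small for the bonds of oxidised sulfur. On the same geometries the more reliable ωB97M-V/def2-TZVP gives this step a reaction energy of -51.3 kcal/mol.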